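How high is the barrier when this ketene adds to acetaldehyde, and how far does that number differ from level to level?

Let us start with the bonds in `CC(C)[C:5](C)=[C:6]=O.C[CH:1]=[O:9]>>CC(C)[C@@:5]1(C)[C:6](=O)[O:9][C@H:1]1C`. C5-C1 and C6-O9 are the two bonds that have to form. C5-C6 drops to a single bond and C1-O9 drops to a single bond. C5 is the ketene carbon that bears the methyl and isopropyl groups, and C6 is the carbonyl carbon of the ketene. C1 is the aldehyde carbon and O9 is its oxygen. The drawn product `CC(C)[C@@:5]1(C)[C:6](=O)[O:9][C@H:1]1C` holds a ring of four atoms: C5, C6, O9 and C1.

The saddle point of this step and the minima on both sides were optimised at B3LYP-D3(BJ)/def2-SVP in the gas phase, and every other level is a single point on those geometries. Two questions are open. How high is the barrier at the geometry's own level? What do the other levels give for this saddle point?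

The level is B3LYP-D3(BJ)/def2-SVP in the gas phase and the energies are given in electronic energy, unless something else is named; a barrier is counted from the separated molecules. For the geometry's own level, the calculation gives a barrier of 22.3 kcal/mol in electronic energy above the separated molecules at B3LYP-D3(BJ)/def2-SVP in the gas phase. Next in the series stands a barrier of 29.4 kcal/mol in electronic energy above the separated molecules at B3LYP/def2-SVP//B3LYP-D3(BJ)/def2-SVP in the gas phase. A change of basis set brings a barrier of 20.9 kcal/mol in electronic energy above the separated molecules at B3LYP-D3(BJ)/6-31G(d)//B3LYP-D3(BJ)/def2-SVP in the gas phase. Another level of the series yields a barrier of 26.3 kcal/mol in electronic energy above the separated molecules at M06-2X/6-311+G(d,p)//B3LYP-D3(BJ)/def2-SVP in the gas phase. The last pair of levels shares a functional and differs in basis set. The first of them has a barrier of 25.7 kcal/mol in electronic energy above the separated molecules at ωB97X-D/def2-SVP//B3LYP-D3(BJ)/def2-SVP in the gas phase. The second has a barrier of 28.4 kcal/mol in electronic energy above the separated molecules at ωB97X-D/6-311+G(d,p)//B3LYP-D3(BJ)/def2-SVP in the gas phase.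

Now the reaction energies, in the same order of levels. We begin with a reaction energy of -33.8 kcal/mol in electronic energy between the separate, relaxed molecules of the two sides at B3LYP-D3(BJ)/def2-SVP in the gas phase and a reaction energy of -27.0 kcal/mol in electronic energy between the separate, relaxed molecules of the two sides at B3LYP/def2-SVP//B3LYP-D3(BJ)/def2-SVP in the gas phase. The calculation then has a reaction energy of -34.1 kcal/mol in electronic energy between the separate, relaxed molecules of the two sides at B3LYP-D3(BJ)/6-31G(d)//B3LYP-D3(BJ)/def2-SVP in the gas phase and a reaction energy of -33.6 kcal/mol in electronic energy between the separate, relaxed molecules of the two sides at M06-2X/6-311+G(d,p)//B3LYP-D3(BJ)/def2-SVP in the gas phase. The pair closes the list with a reaction energy of -40.0 kcal/mol in electronic energy between the separate, relaxed molecules of the two sides at ωB97X-D/def2-SVP//B3LYP-D3(BJ)/def2-SVP in the gas phase and a reaction energy of -34.6 kcal/mol in electronic energy between the separate, relaxed molecules of the two sides at ωB97X-D/6-311+G(d,p)//B3LYP-D3(BJ)/def2-SVP in the gas phase.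

How large is each shift against the geometry's own level? Take the dispersion term to begin with: at B3LYP-D3(BJ)/def2-SVP, in electronic energy, the D3(BJ) dispersion term lowers the barrier, counted from the separated molecules, by 7.1 kcal/mol. For the change of basis set, in electronic energy in the gas phase, the change from B3LYP-D3(BJ)/def2-SVP to B3LYP-D3(BJ)/6-31G(d)//B3LYP-D3(BJ)/def2-SVP lowers the barrier, counted from the separated molecules, by 1.3 kcal/mol. For the next level in the series, in electronic energy in the gas phase, the change from B3LYP-D3(BJ)/def2-SVP to M06-2X/6-311+G(d,p)//B3LYP-D3(BJ)/def2-SVP raises the barrier, counted from the separated molecules, by 4.1 kcal/mol. For the first level of the pair, in electronic energy in the gas phase, the change from B3LYP-D3(BJ)/def2-SVP to ωB97X-D/def2-SVP//B3LYP-D3(BJ)/def2-SVP raises the barrier, counted from the separated molecules, by 3.4 kcal/mol. And for the second, in electronic energy in the gas phase, the change from B3LYP-D3(BJ)/def2-SVP to ωB97X-D/6-311+G(d,p)//B3LYP-D3(BJ)/def2-SVP raises the barrier, counted from the separated molecules, by 6.1 kcal/mol.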